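Question: for the addition of `CC/[CH:5]=[N+:9](/C)[O-:1]` to `CC(=O)[C:4]#[CH:6]` that gives `CC[C@H:5]1[N:9](C)[O:1][C:4](C(C)=O)=[CH:6]1`, follow the path from the reactant end to the product end and say where the transition state lies, in which order the bonds change and how high the barrier is.

Two bonds have to be made: C5-C6 forms between the carbon end of the first partner and the terminal carbon of the alkyne, and O1-C4 forms between the negatively charged oxygen and the alkyne carbon that bears the acetyl group. No bond is broken outright. C5-N9 drops to a single bond, and C6-C4 goes from the drawn triple bond to the drawn double bond of the product. N9 stays bonded to O1 and keeps its methyl group, while C5 keeps its ethyl group and becomes a stereocentre. The atoms O1, N9 and C5 come from one partner, C4 and C6 from the other, so a ring closes; as drawn, the product ring has five members, and the formal charges on N9 and O1 are gone in it.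

The drawn structures leave three things open. Where on the path does the energy reach its top? How far has each of the two new bonds come at that place? Do they change together or one after the other?

Two conventions are needed to read the path. For the energies, unless something else is named, an energy here is an electronic energy at B3LYP-D3(BJ)/def2-SVP in the gas phase, and a barrier is counted from the complex of the two partners. For the bonds, the charges are IAO charges and the bond orders are of Wiberg's kind, in the IAO basis.

The place to look at now is the top of the profile, and there the two distances across the gap between the partners. In the calculation, at 35% of the stretch of the path in which the bonds change the electronic energy at B3LYP-D3(BJ)/def2-SVP in the gas phase is 13.7 kcal/mol above the complex of the two partners, with C5-C6 at 2.05 Å (bond order 0.41), O1-C4 at 2.33 Å (0.22). The height of this point is the path's own barrier: the climb comes out as a barrier in electronic energy above the complex of the two partners at B3LYP-D3(BJ)/def2-SVP in the gas phase that comes to 13.7 kcal/mol. A single-point energy on the same geometries gives a barrier in electronic energy above the complex of the two partners at ωB97M-V/def2-TZVP//B3LYP-D3(BJ)/def2-SVP in the gas phase that comes to 17.3 kcal/mol.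

The question of sequence has its own computed answer, taken over the whole stretch: along the path C5-C6 changes before O1-C4.

What remains is the product end. There the things to look at are the closed ring, the lengths of its two new bonds, and the energy relative to the starting complex. According to the computed profile, at 100% of the stretch of the path in which the bonds change the electronic energy at B3LYP-D3(BJ)/def2-SVP in the gas phase is 27.5 kcal/mol below the complex of the two partners, with C5-C6 at 1.54 Å (bond order 0.97), O1-C4 at 1.43 Å (0.97).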